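`C[S:7][O:1][C:6]1([C:3]#[C:2]C2CC2)CCC1`

One position varies in this series: the group on C2, and twelve groups are tried there: cyclopropyl, 1,3-dioxolan-2-yl, 3-pyridyl, trifluoromethyl, pentafluorophenyl, acetoxymethyl, 4-cyanophenyl, isopropyl, methyl, dimethoxymethyl, cyano and (methoxycarbonyl)methyl. Before asking about any difference, a careful reader wants to know what stays fixed. Take the cyclopropyl member as drawn: `C[S:7][O:1][C:6]1([C:3]#[C:2]C2CC2)CCC1>>C[S@@:7](=[O:1])[C:2](C1CC1)=[C:3]=[C:6]1CCC1`. In every member C2-S7 forms and C6-O1 breaks, and the reacting atoms form a ring of five atoms at the transition state. O1-S7 gains double-bond character, and so does C3-C6. C2-C3 is drawn triple on the left of the arrow and double on the right. C6 belongs to a ring of four carbons, and S7 carries a methyl group.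

What differs, then, and how close does it stand to the bonds that change? Each group hangs directly on C2, the atom that takes up sulfur. The groups of carbon and hydrogen alone are cyclopropyl, isopropyl and methyl. Joined to C2 through a ring of six atoms are 3-pyridyl, pentafluorophenyl and 4-cyanophenyl. With oxygen on the carbon next to C2 stand 1,3-dioxolan-2-yl, dimethoxymethyl and acetoxymethyl. Three remain: trifluoromethyl with three fluorines on that carbon, cyano with a triple bond from it to nitrogen, and (methoxycarbonyl)methyl with a methylene between C2 and the ester group.

Does a grouping by drawing say anything about the height of the climb? That has to be asked of the calculation, and one convention comes ahead of any energy: unless something else is named, an energy here is an electronic energy at ωB97M-V/def2-TZVP on geometries from B3LYP-D3(BJ)/def2-SVP in the gas phase and a barrier is counted from the minimum at the reactant end of the path. How low does the climb go, and over what span? The lowest barrier in electronic energy above the minimum at the reactant end of the path at ωB97M-V/def2-TZVP//B3LYP-D3(BJ)/def2-SVP in the gas phase in the series is 16.0 kcal/mol, for the trifluoromethyl member. The twelve members cover a range of 9.4 kcal/mol between the lowest and the highest value of the barrier in electronic energy above the minimum at the reactant end of the path at ωB97M-V/def2-TZVP//B3LYP-D3(BJ)/def2-SVP in the gas phase in the series.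

Next come pairs set side by side. For two groups that put a ring on C2, the barrier in electronic energy above the minimum at the reactant end of the path at ωB97M-V/def2-TZVP//B3LYP-D3(BJ)/def2-SVP in the gas phase for the cyclopropyl member, 24.8 kcal/mol, is higher than that for the 1,3-dioxolan-2-yl member, 17.7 kcal/mol. For the two open-chain groups of carbon and hydrogen, the barrier in electronic energy above the minimum at the reactant end of the path at ωB97M-V/def2-TZVP//B3LYP-D3(BJ)/def2-SVP in the gas phase for the methyl member, 25.4 kcal/mol, is higher than that for the isopropyl member, 24.3 kcal/mol. Setting a fluorinated ring beside a group with oxygen, the barrier in electronic energy above the minimum at the reactant end of the path at ωB97M-V/def2-TZVP//B3LYP-D3(BJ)/def2-SVP in the gas phase for the pentafluorophenyl member, 24.6 kcal/mol, is higher than that for the acetoxymethyl member, 20.6 kcal/mol. With the cyano group beside the ester group, the barrier in electronic energy above the minimum at the reactant end of the path at ωB97M-V/def2-TZVP//B3LYP-D3(BJ)/def2-SVP in the gas phase for the cyano member, 22.7 kcal/mol, and that for the (methoxycarbonyl)methyl member, 23.7 kcal/mol, are about the same. Three groups still need a number. The ring with nitrogen in it comes in at a 23.0 kcal/mol barrier in electronic energy above the minimum at the reactant end of the path at ωB97M-V/def2-TZVP//B3LYP-D3(BJ)/def2-SVP in the gas phase for the 3-pyridyl member. The remaining ring shows a 21.6 kcal/mol barrier in electronic energy above the minimum at the reactant end of the path at ωB97M-V/def2-TZVP//B3LYP-D3(BJ)/def2-SVP in the gas phase for the 4-cyanophenyl member. The carbon with two methoxy groups shows an 18.5 kcal/mol barrier in electronic energy above the minimum at the reactant end of the path at ωB97M-V/def2-TZVP//B3LYP-D3(BJ)/def2-SVP in the gas phase for the dimethoxymethyl member.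

Heights alone leave the real question open: which other quantity changes from member to member along with them? Before any charge or bond can be read, its meaning has to be pinned down: the charges are IAO charges and the bond orders are of Wiberg's kind, in the IAO basis, at B3LYP-D3(BJ)/def2-SVP. Where on the path does the saddle point stand? The transition state is central in all twelve members. Which of C2-S7 and C6-O1 has come further? C2-S7 is further along than C6-O1 at the transition state of the trifluoromethyl member. C2-S7 and C6-O1 are about equally far along at the transition state of the 3-pyridyl member.

Now the charge on C2, one quantity at a time and group by group. For the groups of carbon and hydrogen alone, the calculation places -0.06 e on C2 at the transition state of the cyclopropyl member, -0.07 e on C2 at the transition state of the isopropyl member and -0.06 e on C2 at the transition state of the methyl member. The rings of six atoms show -0.09 e on C2 at the transition state of the 3-pyridyl member, -0.10 e on C2 at the transition state of the pentafluorophenyl member and -0.10 e on C2 at the transition state of the 4-cyanophenyl member. The groups with oxygen next to C2 show -0.14 e on C2 at the transition state of the 1,3-dioxolan-2-yl member, -0.15 e on C2 at the transition state of the dimethoxymethyl member and -0.14 e on C2 at the transition state of the acetoxymethyl member. The remaining three come with -0.06 e on C2 at the transition state of the (methoxycarbonyl)methyl member, -0.13 e on C2 at the transition state of the cyano member and -0.21 e on C2 at the transition state of the trifluoromethyl member. Does the charge on C2 go along with the barrier here?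

Among the twelve members, in forty-one of the forty-two pairs that differ in both, the lower barrier in electronic energy above the minimum at the reactant end of the path at ωB97M-V/def2-TZVP//B3LYP-D3(BJ)/def2-SVP in the gas phase goes with the more negative charge on C2 at the transition state, in the other one with the less negative; in twelve further pairs the barrier differs though that charge does not.

The other end of the new bond is S7. Group by group again, the carbon and hydrogen groups bring 0.68 e on S7 at the transition state of the cyclopropyl member, 0.67 e on S7 at the transition state of the isopropyl member and 0.67 e on S7 at the transition state of the methyl member. The rings of six atoms bring 0.70 e on S7 at the transition state of the 3-pyridyl member, 0.71 e on S7 at the transition state of the pentafluorophenyl member and 0.72 e on S7 at the transition state of the 4-cyanophenyl member. Oxygen next to C2 brings 0.78 e on S7 at the transition state of the 1,3-dioxolan-2-yl member, 0.78 e on S7 at the transition state of the dimethoxymethyl member and 0.78 e on S7 at the transition state of the acetoxymethyl member. The remaining three bring 0.65 e on S7 at the transition state of the (methoxycarbonyl)methyl member, 0.71 e on S7 at the transition state of the cyano member and 0.80 e on S7 at the transition state of the trifluoromethyl member. Does the charge on S7 go along with the barrier as well?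

Among the twelve members, in forty of the forty-one pairs that differ in both, the lower barrier in electronic energy above the minimum at the reactant end of the path at ωB97M-V/def2-TZVP//B3LYP-D3(BJ)/def2-SVP in the gas phase goes with the more positive charge on S7 at the transition state, in the other one with the less positive; in thirteen further pairs the barrier differs though that charge does not.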